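At the reactant end of the path stand the two partners of this reaction, each with its bonds as drawn on the left: `[BH3-:9][NH3+:8].C[C@@H](c1ccncc1)[CH:6]=[O:4]>>[BH2:9][NH2:8].C[C@@H](c1ccncc1)[CH2:6][OH:4]`.

As drawn, from left to right, this step is a transfer of two hydrogens from an amine borane to a carbonyl group.

On the left, B9 carries H9 and N8 carries H8, and B9 and N8 are joined to each other, with a formal negative charge on B9 and a formal positive charge on N8. C6 is doubly bonded to O4. C6 is also attached to a carbon that holds a methyl group and a six-membered ring with one nitrogen atom. That stereocentre is drawn alike on both sides, and none of its bonds stands among those that change. On the right, the former H9 stands on C6 and the former H8 stands on O4, and the formal charges on B9 and N8 are gone. So two bonds form, H8-O4 and H9-C6, and two break, H8-N8 and B9-H9. C6-O4 is drawn double on the left and single on the right. The two hydrogens leave neighbouring atoms, B9 and N8, and arrive on neighbouring atoms, C6 and O4.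

To follow these four bonds, two conventions are needed. Unless something else is named, an energy here is an electronic energy at B3LYP-D3(BJ)/def2-SVP in the gas phase, and a barrier is counted from the complex of the two partners. Also, bond orders are Wiberg bond orders in the IAO basis. The atoms to watch are H9 and H8. For these two, at 1% of the stretch of the path in which the bonds change the electronic energy at B3LYP-D3(BJ)/def2-SVP in the gas phase is 2.8 kcal/mol above the complex of the two partners, with H8-O4 at 1.78 Å (bond order 0.07), H9-C6 at 2.04 Å (0.06), H8-N8 at 1.03 Å (0.83), B9-H9 at 1.23 Å (0.89).

Where on the path does the transition state lie? The transition state lies at 44% of the stretch of the path in which the bonds change. The path runs in one stage.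

How high is that saddle point? The calculation gives a barrier of 8.4 kcal/mol in electronic energy above the complex of the two partners at B3LYP-D3(BJ)/def2-SVP in the gas phase. Beside it stands a barrier of 12.6 kcal/mol in electronic energy above the complex of the two partners at ωB97M-V/def2-TZVP//B3LYP-D3(BJ)/def2-SVP in the gas phase.

How far have the four bonds come at that saddle point? The four forming and breaking bonds have made 38% of their change in bond order at the transition state, on average: by that measure (under 40% early, over 60% late) it is early; where it lies on the way, in per cent of the stretch, is another measure.

Do the two bonds at H8 change together, or one after the other? Along the path H8-O4 and H8-N8 change together. In figures, H8-O4 reaches half of its change at 51% of the stretch of the path in which the bonds change, and H8-N8 reaches half of its change at 52% of that stretch.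

And what of H9, on its way from B9 to C6? B9-H9 reaches half of its change at 45% of that stretch, and H9-C6 reaches half of its change at 46% of that stretch.

Now turn to O4 and C6, the two atoms that receive H8 and H9. For these atoms, at 95% of the stretch of the path in which the bonds change the electronic energy at B3LYP-D3(BJ)/def2-SVP in the gas phase is 12.7 kcal/mol below the complex of the two partners, with H8-O4 at 0.98 Å (bond order 0.79), H9-C6 at 1.11 Å (0.88), H8-N8 at 1.85 Å (0.08), B9-H9 at 1.93 Å (0.06).

At 95% of that stretch the path is not yet at its end: the energy there lies 6.4 kcal/mol above the minimum at the product end of the path. The step as a whole has a reaction energy in electronic energy between the minima at the two ends of the path at B3LYP-D3(BJ)/def2-SVP in the gas phase that comes to -19.1 kcal/mol.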